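Start with what the forecaster had on the desk: the drawn structures and the list of bonds that change, and not one number from the calculation. You get the same view. Here it is: `CCCCCn1c(CCC)n[c:8]2c1cc[c:4](NS(C)(=O)=O)[cH:9]2.[CH3:3]>>CCCCCN1C2=CC=[C:4](NS(C)(=O)=O)[C@H:9]([CH3:3])[C:8]2N=C1CCC`.

The drawing shows an attack of a small carbon radical at a ring carbon of a six-membered aromatic ring.

Read it with me. In the substrate C9 carries a hydrogen and lies between C8, a ring-fusion carbon bonded to an imidazole nitrogen, and C4, which bears the sulfonamide nitrogen. C9-C3 is the one bond that forms, and the methyl radical brings C3. In the product C9 carries both the hydrogen and the methyl group.

What would you reason from that? The forecaster judged the methyl radical to be fairly reactive and only weakly polar, and it expected a real barrier. The cost should come mainly from starting to disrupt the aromatic system. The forecaster reasoned that the fused imidazole ring and the nitrogen substituents would spread the developing radical better than in the simple benzene case, and it expected that to lower the barrier slightly. The forecaster reasoned that a new carbon-carbon sigma bond would repay the aromatic character lost. The transition state should then be early, with C9 and the methyl carbon only slightly pyramidal. The forming C9-C3 bond should therefore remain long at that point.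

Now turn to the calculation. Counting starts at the separated molecules, in gas-phase electronic energy. A neural network potential named OrbMol v2 provided energies and coordinates.

How high is the step, then? The methyl radical meets a barrier of 6.1 kcal/mol. The blind forecast of 6.5 kcal/mol for the barrier came out 0.4 kcal/mol too high. The path began from one initial conformer.

What about the energy of the step as a whole? The addition comes with a -23.8 kcal/mol reaction energy, between the separated, relaxed molecules of both sides.

Now to the geometry, and to the two ring bonds beside C9. The comparison opens with C8-C9 of length 1.39 Å at the reactant end and C9-C4 at 1.38 Å at the reactant end of the path. Next stand C8-C9 at 1.41 Å in the transition state and C9-C4 at 1.41 Å at the saddle point. Then come C8-C9 at 1.49 Å in the path's last minimum and C9-C4 at 1.51 Å at the product end of the path.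

What about the new bond? It shows C9-C3 of length 1.54 Å at the product end. The length at issue is C9-C3 at 2.23 Å in the transition state. The forecast of 2.29 Å for C9-C3 proved 0.06 Å too long. The potential approximates ωB97M-V/def2-TZVPD. A fit to DFT on steps of this kind raised the energy of the separated reactants by four tenths of a kcal/mol.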